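Four bonds change in `C[Si](C)(C)C[N:4]1[CH2:9][CH2:6][C:2]1=O>>C[Si](C)(C)C[N:4]=[C:2]=O.[CH2:9]=[CH2:6]`: C6-C2 breaks, C9-N4 breaks, C6-C9 rises to a double bond, and N4-C2 rises to a double bond. The step drawn here, read from left to right, is a [2+2] cycloreversion of a beta-lactam to an alkene and an isocyanate. The starting material, `C[Si](C)(C)C[N:4]1[CH2:9][CH2:6][C:2]1=O`, is a four-membered ring made of N4, C2, C6 and C9, and those four ring bonds are the four bonds named above. C6-C2 breaks and C9-N4 breaks on opposite sides of the ring, and these two bonds share no atom. The other two sides, C6-C9 and N4-C2, also share no atom.

Now the atoms one at a time. C2 is the carbonyl carbon: it carries a double bond to oxygen and is joined to N4 and C6 in the ring. C6 and C9 are the two ring methylene groups, each with two hydrogens and no other substituent. C6 stands next to the carbonyl carbon, and C9 next to the nitrogen. N4 is an amide nitrogen with no hydrogen on it. Its third bond runs out of the ring to a methylene group, and that methylene carries a silicon atom with three methyl groups. This trimethylsilylmethyl group is the one substituent on the ring. The silicon, its methyl groups and the methylene that links it to N4 keep all their bonds as drawn, and no atom on either side carries a formal charge.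

The left side holds one molecule, the right side two, and the ring is gone. The isocyanate `C[Si](C)(C)C[N:4]=[C:2]=O` has C2 bearing two double bonds, one to N4 and one to oxygen, with the trimethylsilylmethyl group still on N4. The alkene `[CH2:9]=[CH2:6]` is C6 and C9 alone, two methylene ends joined by the new double bond.

In this class one molecule passes through the saddle point; level, geometries and harmonic frequencies: B3LYP-D3(BJ)/def2-SVP; an ideal gas, 298.15 K, 1 atm; barriers count from the reactant at its lowest located minimum. From electronic to Gibbs free energy a barrier adds three changes: zero-point energy, thermal enthalpy, and entropy times minus the temperature. The barrier goes from 60.9 kcal/mol in electronic energy to 55.9 kcal/mol in free energy: by -5.0 kcal/mol. One molecule keeps its translation and nearly all its rotation: the entropy term alone comes to -2.1 kcal/mol. Four in five of 43 counted reactions of the class show a correction from -4.8 kcal/mol to -2.3 kcal/mol, median -3.8 kcal/mol; here it lies under that range. For a further reaction of the class: its electronic barrier less 3.8 kcal/mol, margin 1.5 kcal/mol: enough in at least four of five counted reactions. What the median correction gives here, 57.1 kcal/mol, misses the computed 55.9 kcal/mol by 1.2 kcal/mol: inside the margin; the margin is the longer of that range's two sides from the median, so a reaction beyond the end nearer the median can still lie inside it.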